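`CO[C:9]1=[N:3][C@@H:5](c2ccc(C(F)(F)F)cc2)[CH2:8]1`

Right, the four-membered ring comes first. I go round its atoms one at a time. C9 carries a methoxy group through its oxygen and is double-bonded to N3. N3 has one other neighbour, C5. C5 carries one hydrogen and a phenyl ring, and that phenyl ring has a trifluoromethyl group para to its point of attachment. C5 is also a stereocentre as drawn. C8 is a methylene carbon, and it closes the ring between C5 and C9.

I write the step down: `CO[C:9]1=[N:3][C@@H:5](c2ccc(C(F)(F)F)cc2)[CH2:8]1>>CO[C:9](/[N:3]=[CH:5]/c1ccc(C(F)(F)F)cc1)=[CH2:8]`.

As drawn, from left to right, this step is a four-electron ring opening of a 1-azetine.

Now I compare the two sides atom by atom. On the right, C8 and C5 share no bond, so C8-C5 breaks. That is the one bond that goes. C9-N3 drops to a single bond. N3-C5 rises to a double bond. C8-C9 rises to a double bond. The ring is gone and an open chain stands in its place, with the methoxy group still on C9 and the aryl ring still on C5. C8 ends up as a terminal methylene carbon. C5 has lost its stereocentre on the right.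

I commit to following C8-C5, the bond that breaks. Two conventions come next.

Unless something else is named, an energy here is an electronic energy at B3LYP-D3(BJ)/def2-SVP in the gas phase, and a barrier is counted from the minimum at the reactant end of the path.

Bond orders are Wiberg bond orders in the IAO basis.

How long is C8-C5 on the way up, and where does the energy stand? 23% into the stretch of the path in which the bonds change, the electronic energy at B3LYP-D3(BJ)/def2-SVP in the gas phase stands at 24.1 kcal/mol above the minimum at the reactant end of the path; C8-C5 is 1.97 Å long (bond order 0.77).

Where does the transition state lie? The transition state comes at 42% of the stretch of the path in which the bonds change.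

How high is it? The calculation finds a barrier in electronic energy above the minimum at the reactant end of the path at B3LYP-D3(BJ)/def2-SVP in the gas phase that comes to 29.2 kcal/mol, and beside it stands a barrier in electronic energy above the minimum at the reactant end of the path at ωB97M-V/def2-TZVP//B3LYP-D3(BJ)/def2-SVP in the gas phase that comes to 34.6 kcal/mol.

At what point does the change in C8-C5 reach its midpoint? C8-C5 is half changed at 43% of the stretch of the path in which the bonds change.

How does the transition state sit, judged by the bonds? Judged by how far the bond changes have come, the transition state is central.

I note the overall shape too. The path has a single stage.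

How long is C8-C5 on the far side of the transition state? 74% into the stretch of the path in which the bonds change, the electronic energy at B3LYP-D3(BJ)/def2-SVP in the gas phase stands at 20.0 kcal/mol above the minimum at the reactant end of the path; C8-C5 is 2.44 Å long (bond order 0.20).

At 74% of that stretch the path is not yet at its end: the energy there lies 20.9 kcal/mol above the minimum at the product end of the path.

The step as a whole carries a -0.9 kcal/mol reaction energy in electronic energy between the minima at the two ends of the path at B3LYP-D3(BJ)/def2-SVP in the gas phase. B3LYP-D3(BJ)/def2-SVP puts this step's reaction energy too low: on the same geometries ωB97M-V/def2-TZVP gives +5.8 kcal/mol. In electronic energy the path therefore ends above its start, not below.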